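Notes for later on one ring closure that can go two ways. Start with the three-nitrogen partner, `C/[N:3]=[N+:2](\C)[N-:4]C(=O)C(F)F`. The middle atom N2 carries a methyl group and the formal plus charge. N3, at one end of the chain, carries a methyl group and is double-bonded to N2. N4, at the other end, carries the formal minus charge and a difluoroacetyl group, bonded through its carbonyl carbon. The other partner is `CS[C:9]#[CH:6]`. C6 is the terminal alkyne carbon with its hydrogen, and C9 carries the methylthio group through sulfur. Each partner has two different ends, so they can meet in two ways.

Path 2 runs as `C/[N:3]=[N+:2](\C)[N-:4]C(=O)C(F)F.CS[C:9]#[CH:6]>>CS[C:9]1=[CH:6][N:4](C(=O)C(F)F)[N:2](C)[N:3]1C`, and there N3-C9 and N4-C6 form. Path 1 runs as `C/[N:3]=[N+:2](\C)[N-:4]C(=O)C(F)F.CS[C:9]#[CH:6]>>CS[C:9]1=[CH:6][N:3](C)[N:2](C)[N:4]1C(=O)C(F)F`, and there N3-C6 and N4-C9 form. The same atoms react on both paths; the pairing is what differs. Either way two bonds form, and the product has a five-membered ring of three nitrogens and two carbons. Either way N3-N2 drops to a single bond, and the alkyne triple bond ends as the ring double bond. In the path 2 product N4 is bonded to C6, which carries hydrogen. In the path 1 product N4 is bonded to C9, which carries the methylthio group. The acyl group and the methylthio group then stand on neighbouring ring atoms.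

What could be guessed from the drawings alone? The forecaster reasoned that the carbonyl would pull charge off N4 and leave it a poor nucleophile. It reasoned that N3 would be the electrophilic end of the chain. Sulfur donation should make C6 the nucleophilic alkyne carbon and should let C9 bear positive charge. The forecaster argued that attack of C6 on N3 would be the best electronic match, with the remaining negative charge soaked up by the carbonyl. On path 2 the deactivated N4 would have to bond to C6, and the charge separation would be poorly stabilized. The forecaster thought that keeping the acyl group away from the methylthio group on path 2 would shave some of the preference without reversing it. The forecaster expected that path 1 would have the lower barrier, and it guessed a figure for the gap.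

Barriers are counted from the separated molecules; unless something else is named they are given in electronic energy, in the gas phase, at ωB97M-V/def2-TZVP//B3LYP-D3(BJ)/def2-SVP. The blind forecast that path 1 would have the lower barrier holds: the barrier in electronic energy above the separated molecules at ωB97M-V/def2-TZVP//B3LYP-D3(BJ)/def2-SVP in the gas phase on path 1, 11.3 kcal/mol, is lower than that on path 2, 13.1 kcal/mol. On the size, the blind forecast of 3.0 kcal/mol for the gap by which path 1 would lie below the other, both barriers taken in electronic energy above the separated molecules at ωB97M-V/def2-TZVP//B3LYP-D3(BJ)/def2-SVP in the gas phase, came out 1.2 kcal/mol too large, which counts as a hit. Path 1 is favoured over path 2, of the paths computed, and the barrier in electronic energy above the separated molecules at ωB97M-V/def2-TZVP//B3LYP-D3(BJ)/def2-SVP in the gas phase of path 1 lies 1.8 kcal/mol below that of path 2. Worth keeping next to that: the barrier in electronic energy above the separated molecules at B3LYP-D3(BJ)/def2-SVP in the gas phase on path 2, 5.4 kcal/mol, is higher than that on path 1, 2.2 kcal/mol. On the product side, the reaction energy in electronic energy between the separate, relaxed molecules of the two sides at ωB97M-V/def2-TZVP//B3LYP-D3(BJ)/def2-SVP in the gas phase on path 1, -61.1 kcal/mol, is higher than that on path 2, -64.5 kcal/mol.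

Now into the transition states. In both, the reacting atoms form a ring of five atoms. The charges are IAO charges and the bond orders are of Wiberg's kind, in the IAO basis, at B3LYP-D3(BJ)/def2-SVP. Take path 2. N3-C9 stands at 30% of its change in bond order at the transition state of path 2, and N4-C6 stands at 33% of its change in bond order. N4-C6 and N3-C9 are about equally far along at the transition state of path 2. Now path 1. N3-C6 stands at 37% of its change in bond order at the transition state of path 1, and N4-C9 stands at 19% of its change in bond order. The transition state is early in both paths.

Next, the charges on the alkyne carbons. Path 2 has -0.20 e on C9 at the transition state of path 2 and -0.17 e on C6. Path 1 has -0.22 e on C6 at the transition state of path 1 and -0.22 e on C9. Then the acyl-bearing nitrogen. The charge on N4 at the transition state of path 2, -0.23 e, is more positive than that at the transition state of path 1, -0.28 e. That leaves the methyl-bearing end of the chain. The charge on N3 at the transition state of path 1, -0.16 e, is more positive than that at the transition state of path 2, -0.21 e. Does the charge on N3 at the transition state go along with the barrier in this pair? In this pair the lower barrier in electronic energy above the separated molecules at ωB97M-V/def2-TZVP//B3LYP-D3(BJ)/def2-SVP in the gas phase goes with the less negative charge on N3 at the transition state.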